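`C1CC([C@@H:8]2[CH:5]=[CH:6][CH2:3]2)C1`

A cyclobutyl group sits on C8, and a bare methylene carbon, C3, stands next to it in the reaction as drawn: `C1CC([C@@H:8]2[CH:5]=[CH:6][CH2:3]2)C1>>C1CC(/[CH:8]=[CH:5]/[CH:6]=[CH2:3])C1`. As drawn, from left to right, this step is an electrocyclic ring opening of a cyclobutene. The reactant, `[CH:6]1=[CH:5][C@@H:8](C2CCC2)[CH2:3]1`, contains two four-membered rings linked by a single carbon-carbon bond. The unsaturated ring runs through C8, C5, C6 and C3. C8 is a stereocentre, bearing one hydrogen, the cyclobutyl group and its two ring neighbours, C5 and C3. C5 and C6 each carry one hydrogen and share the double bond of the ring. C3 carries two hydrogens and is bonded to C6 and C8. The cyclobutyl group is a saturated ring with no label on any of its atoms, and none of its bonds stands among those that change. The molecule is a hydrocarbon, and C5, C6 and C3 bear no substituent. Four bonds change in this step. C8-C3 breaks, and the unsaturated ring opens. C8-C5 rises to a double bond, C6-C3 rises to a double bond, and C5-C6 drops to a single bond. No bond forms between atoms that were unbonded in the reactant. The product, `[CH2:3]=[CH:6]/[CH:5]=[CH:8]/C1CCC1`, is an open chain with two new double bonds joined through C5-C6. C3 is now a terminal methylene, and C8, doubly bonded to C5, bears one hydrogen and the cyclobutyl group and is no longer a stereocentre. The double bond C8-C5 is drawn trans, with the cyclobutyl group and C6 on opposite sides. Counted from the reactant at its lowest located minimum: electronic energies, gas phase, geometries from B3LYP-D3(BJ)/def2-SVP throughout. The barrier of this step: 33.1 kcal/mol at B3LYP-D3(BJ)/def2-SVP; 30.5 kcal/mol at B3LYP-D3(BJ)/def2-TZVP; the move, -2.6 kcal/mol. That move has a median of -2.1 kcal/mol in its class (208 steps computed alike) and runs from -2.4 kcal/mol to -1.6 kcal/mol in eight of ten: this step lies under the lower end of that span. In eight of ten or more of these steps the class's median, added to the barrier at B3LYP-D3(BJ)/def2-SVP, gave the barrier at B3LYP-D3(BJ)/def2-TZVP to within 0.5 kcal/mol: on a next step of the class computed alike allow for that much. For this step the sum is 31.0 kcal/mol and the barrier at B3LYP-D3(BJ)/def2-TZVP 30.5 kcal/mol: 0.5 kcal/mol apart, within the allowance.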